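In `FC(F)(F)[C:5]#[N+:1][S-:8].C[C:4](C)=[N:6]CC#N>>C[C:4]1(C)[C:5](C(F)(F)F)=[N:1][S:8][N:6]1CC#N`, the bonds to be made are C5-C4 and S8-N6. The bonds to be cut back are C5-N1, a triple bond that becomes a double bond, and C4-N6, which drops to a single bond. As drawn, from left to right, this step is a 1,3-dipolar cycloaddition of a nitrile sulfide to an imine. This way round is one of two ways in which these two partners could add; calculation alone does not settle which way such partners take in an experiment.

What is each partner? In `FC(F)(F)[C:5]#[N+:1][S-:8]`, the nitrile sulfide, C5 carries the trifluoromethyl group and is joined to N1. N1 bears the formal positive charge and is joined in turn to S8, which bears the formal negative charge. In `C[C:4](C)=[N:6]CC#N`, the imine, C4 carries two methyl groups and is double-bonded to N6. N6 carries a methylene group, and that methylene group carries a cyano group.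

What stands on the product side? `C[C:4]1(C)[C:5](C(F)(F)F)=[N:1][S:8][N:6]1CC#N` is a single neutral molecule with a five-membered ring, made up of C4, C5, N1, S8 and N6 in that order. The ring closes through the new bonds C5-C4 and S8-N6 as drawn: C4 is bonded to C5 and N6, and S8 is bonded to N1 and N6. The formal charges of the nitrile sulfide are gone.

One set of geometries, optimised at B3LYP-D3(BJ)/def2-SVP, serves both levels; all energies are electronic energies in the gas phase; each reaction energy is taken between the separate, relaxed molecules of the two sides. For this step the calculation gives a reaction energy of -40.4 kcal/mol at M06-2X/def2-TZVP and of -45.0 kcal/mol at ωB97M-V/def2-TZVP: the reaction energy shifts by -4.6 kcal/mol. Over 69 counted steps of this class, the median shift is -4.5 kcal/mol and eight of ten fall between -5.3 kcal/mol and -3.7 kcal/mol; this step is not among those counted; it lies inside that span. With a further step of this class in hand, take 4.5 kcal/mol off the value at M06-2X/def2-TZVP, and the result estimates that step's reaction energy at ωB97M-V/def2-TZVP, allowing 0.8 kcal/mol, that span's farthest reach from its median; the margin is on the shift between the two levels alone, not on how accurate either level is. This step by the rule: -40.4 kcal/mol less 4.5 kcal/mol comes to -44.9 kcal/mol; the value computed at ωB97M-V/def2-TZVP is -45.0 kcal/mol, 0.1 kcal/mol away, inside the margin.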